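Take this molecule: `c1(-c2ccc(s2)C#N)cc[c:6]([C@H:7]2[CH2:2][O:4][CH2:8][CH2:5][C@@H:1]2[NH:3]S(=O)(C(C)C)=O)cc1`

Start at the isopropyl group, step across the sulfonyl group to N3, and you reach C1. Energies and coordinates were taken from OrbMol v2, a neural network potential. From C1 the ring runs through C5, C8, O4, C2 and C7 and back to C1, and C7 carries C6 of a benzene ring, which leads on to a thiophene and its nitrile. What moves in this molecule? What happens here is a tetrahydropyran ring leaving its chair. C6 on C7 is equatorial and N3 on C1 is equatorial in the starting chair.

A forecaster studied this drawing and reasoned from it alone. The forecaster judged the start to be a deep minimum, with neither neighbouring group suffering a serious contact. Leaving the chair meant eclipsing torsions around the ring, and O4 seemed to soften those at C8-O4 and O4-C2 a little, though its shorter bonds partly offset the gain. The groups on C1 and C7 added a small penalty as the sulfonamide was squeezed against the aryl face, but the forecaster reasoned that the ring could flatten around O4, away from the C1-C7 bond, and keep that cost modest. In the twist-boat both groups seemed able to stay roughly pseudo-equatorial, which put the end form at the usual height above the chair. An N3 hydrogen leaning toward O4, or the sulfonamide touching the aryl ring, looked likely to recover a little energy and roughly cancel the extra strain.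

The potential was trained to match ωB97M-V in def2-TZVPD. What did the calculation find? The two minima are a chair and a twist-boat. In the chair the ring's puckering amplitude is 0.56 Å, at the transition state 0.56 Å, in the twist-boat 0.78 Å. Gas-phase electronic energy is meant, measured from the starting form. The climb out of the chair costs a barrier of 10.4 kcal/mol. The path was followed from one initial conformer. The second minimum sits 3.9 kcal/mol above the first. The twist-boat then faces 6.5 kcal/mol for the reverse step.

How did the forecast do? On the barrier the forecaster said 10.5 kcal/mol, which is 0.1 kcal/mol too high. For end minus start the forecast stood at 5.5 kcal/mol, 1.6 kcal/mol too high. This is the first leg of a ring inversion; the way on to the other chair was not computed.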